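Let us take this case together, and start with what the forecaster could see: the structures, the bonds that change, the level of theory, the medium and the question asked. What could it not see? It had no number from the calculation. You now have the same view of the step: `CC(=O)OC[C@H]1[C@H](C)[C@@H:8]2[N:1]=[N:5][C@H:2]1[CH:9]=[N:6]2>>CC(=O)OC[C@H]1[C@H](C)[CH:8]=[N:6][CH:9]=[CH:2]1.[N:5]#[N:1]`. As drawn, from left to right, this step is a retro-Diels-Alder loss of dinitrogen from the bicyclic adduct of an azine and an alkene.

Read the left side with me. What holds it together? A six-membered ring runs through C8, N6, C9, C2 and two further carbons, one with a methyl group and the other with a side chain carrying the ester group. A nitrogen-nitrogen double bond between N1 and N5 bridges that ring from C8 to C2, and N6 and C9 share a double bond. Which bonds must go? C2-N5 and N1-C8 break, and the N5-N1 unit leaves as dinitrogen. In the ring that remains, C2-C9 rises to a double bond, C8-N6 rises to a double bond and N6-C9 drops to a single bond.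

What would you make of that with no numbers? The forecaster reasoned that the loss of dinitrogen should release much energy, because the triple bond of the product would be very strong and the new ring would be conjugated. The forecaster thought that this release would pull the transition state toward the reactant side, so it expected an early saddle point with both breaking bonds only somewhat stretched. The forecaster argued that the developing orbitals on C2 and C8 would delocalize into the carbon-nitrogen double bond, and that this should lower the barrier. The forecaster expected N1-C8 to be the longer of the two breaking bonds, because it assumed that a carbon next to nitrogen should stabilize incipient radical or cationic character through the nitrogen lone pair; that premise is probably mistaken here, since N6 is an imine nitrogen whose in-plane lone pair is poorly aligned with the breaking bond. The forecaster concluded with one figure for the barrier and one length for each breaking bond.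

Now the calculation, and geometry comes to you in the reactant. How long are the two bonds there? The optimised structure has C2-N5 at 1.51 Å at the reactant end of the path and N1-C8 at 1.51 Å. Move to the transition state and you find C2-N5 at 1.87 Å at the transition state. The forecast of 2.05 Å for C2-N5 came out 0.18 Å too long. For the other breaking bond, the optimised geometry has N1-C8 at 1.80 Å. The forecast of 2.15 Å for N1-C8 came out 0.35 Å too long. Set the two side by side: N1-C8 at the transition state, 1.80 Å, is shorter than C2-N5, 1.87 Å. The forecast that N1-C8 would be the longer of the two does not hold.

A second measure comes next. The bond orders are of Wiberg's kind, in the IAO basis and the charges are IAO charges, at B3LYP-D3(BJ)/def2-SVP. What do you read at the transition state? The breaking bonds carry a bond order of 0.55 for C2-N5 at the transition state and a bond order of 0.58 for N1-C8. Around the ring you read a bond order of 1.26 for C2-C9, a bond order of 1.27 for C8-N6 and a bond order of 1.57 for N6-C9. The bridge itself shows a bond order of 2.34 for N5-N1.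

How far along is each breaking bond? C2-N5 stands at 41% of its change in bond order, and N1-C8 stands at 37% of its change in bond order. The two breaking bonds have made 39% of their change in bond order on average. The same geometry has a synchronicity of 0.95 at the transition state. C2-N5 and N1-C8 are about equally far along at the transition state. And where does the saddle point stand on the path? The blind forecast that the transition state would be early holds: the saddle point is early. The path has a single stage.

That leaves the energies. The level is ωB97M-V/def2-TZVP//B3LYP-D3(BJ)/def2-SVP in the gas phase and the energies are given in electronic energy, unless something else is named; a barrier is counted from the minimum at the reactant end of the path. Start with the overall balance: the calculation gives a reaction energy of -33.6 kcal/mol in electronic energy between the minima at the two ends of the path at ωB97M-V/def2-TZVP//B3LYP-D3(BJ)/def2-SVP in the gas phase. And how high is the climb? It comes out as a barrier of 11.0 kcal/mol in electronic energy above the minimum at the reactant end of the path at ωB97M-V/def2-TZVP//B3LYP-D3(BJ)/def2-SVP in the gas phase. The blind forecast of 22.0 kcal/mol for the barrier in electronic energy above the minimum at the reactant end of the path at ωB97M-V/def2-TZVP//B3LYP-D3(BJ)/def2-SVP in the gas phase came out 11.0 kcal/mol too high.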